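`[CH2:4]=[N+:2]=[N-:6].CS(=O)(=O)[C:7]#[N:5]`

Watch one ring today, class: five atoms, C4, N2, N6, N5 and C7, which close on each other in this step. Here is the reaction as drawn: `[CH2:4]=[N+:2]=[N-:6].CS(=O)(=O)[C:7]#[N:5]>>CS(=O)(=O)[C:7]1=[N:5][N:6]=[N:2][CH2:4]1`. As drawn, from left to right, this step is a 1,3-dipolar cycloaddition of a diazo compound to a nitrile. Partner A is `[CH2:4]=[N+:2]=[N-:6]`, which bears N2, C4 and N6, and partner B is `CS(=O)(=O)[C:7]#[N:5]`, which bears N5 and C7.

What can you read off the drawing? C4 is a methylene end bonded to N2, and N6 is the far end of that chain. C7 carries the methylsulfonyl group and is triple-bonded to N5. C4-C7 and N6-N5 are the two bonds that form, C4-N2 drops to a single bond, and C7-N5 drops to a double bond.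

That leaves you with open questions. Which of the two new bonds has come further at the transition state? Which partner gives up electrons? What does it cost to bend each partner into shape? And how high is the climb?

One note on terms: the bond orders are of Wiberg's kind, in the IAO basis and the charges are IAO charges, at B3LYP-D3(BJ)/def2-SVP. Now go to the saddle point. The optimised structure has 1.98 Å for C4-C7 and 2.62 Å for N6-N5 at the transition state. How far has each new bond come? You find a bond order of 0.42 for C4-C7 and a bond order of 0.17 for N6-N5. C4-C7 has made 40% of its change in bond order, and N6-N5 has made 16% of its change in bond order. Along the path N6-N5 lags behind C4-C7. And the multiple bonds of the two partners? They stand at a bond order of 1.23 for C4-N2 at the transition state and a bond order of 2.55 for C7-N5. Where does all this place the saddle point? This is an early transition state, and along the path the bonds change in one stage.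

Who gives the electrons? Partner A has given up 0.30 e of charge at the transition state, and partner B has taken up 0.30 e of charge at the transition state. Look at the frontier orbitals as well: the gap from the HOMO of partner A to the LUMO of partner B at B3LYP-D3(BJ)/def2-SVP, 4.8 eV, is smaller than the gap from the HOMO of partner B to the LUMO of partner A at B3LYP-D3(BJ)/def2-SVP, 7.8 eV.

Now for the energies. Energies are given in electronic energy with zero-point energy at PBE0-D3(BJ)/def2-TZVP//B3LYP-D3(BJ)/def2-SVP in the gas phase, unless something else is named, and a barrier is counted from the separated molecules. What does the bending cost? The electronic distortion energy of partner A at B3LYP-D3(BJ)/def2-SVP in the gas phase, 12.3 kcal/mol, is larger than that of partner B, 8.4 kcal/mol. The bent partners then meet with an electronic interaction energy of -21.6 kcal/mol between the two distorted partners at the transition state at B3LYP-D3(BJ)/def2-SVP in the gas phase. How high is the climb? The calculation gives a 3.1 kcal/mol barrier in electronic energy with zero-point energy above the separated molecules at PBE0-D3(BJ)/def2-TZVP//B3LYP-D3(BJ)/def2-SVP in the gas phase. And where does the step end? It closes the ring with a reaction energy in electronic energy with zero-point energy between the separate, relaxed molecules of the two sides at PBE0-D3(BJ)/def2-TZVP//B3LYP-D3(BJ)/def2-SVP in the gas phase that comes to -25.2 kcal/mol.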